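The two partners are `C[C:5](N)=[CH2:4]` and `C[CH2:1]/[N:6]=[CH:9]/N`. In the first, C5 carries a methyl group and an amino group and is doubly bonded to the methylene end C4. In the second, C1 carries a methyl group and the hydrogen H1 and is singly bonded to N6. N6 is doubly bonded to C9, and C9 bears an amino group of its own. The product is `C[C:5](N)([CH3:4])[CH:9](N)/[N:6]=[CH:1]\C`. Reading one drawing against the other, C1-H1 breaks and C4-H1 forms, so H1 passes from one partner to the other. C5-C9 forms and joins the two carbon skeletons. C5-C4 drops to a single bond, C9-N6 drops to a single bond, and C1-N6 rises to a double bond. The reacting atoms H1, C1, N6, C9, C5 and C4 make up a ring of six atoms at the transition state.

From the structures alone, the forecaster reasoned that H1 would be loosened by its place next to N6. It reasoned that C4 would be the natural site to take up a proton-like hydrogen. The forecaster expected the charge arising at C5 to be steadied by the amino group there, so that C9 should capture C5 only afterwards. The hydrogen transfer was therefore expected to run ahead of the carbon-carbon bond and the path to fall into two stages through a single saddle point. Within the transfer, the loss of H1 from C1 was expected to come before its arrival at C4. The forecaster judged that the cleavage of a carbon-hydrogen bond and the building of a fully substituted C5 would make the barrier costly. It expected the transition state to be central.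

Two conventions come before the numbers. For the energies, unless something else is named, an energy here is an electronic energy at B3LYP-D3(BJ)/def2-SVP in the gas phase, and a barrier is counted from the complex of the two partners. For the electronic descriptors, the charges are IAO charges and the bond orders are of Wiberg's kind, in the IAO basis.

The place to look on the way up is H1 between its two carbons, with the gap between C5 and C9 beside it: at 26% of the stretch of the path in which the bonds change the electronic energy at B3LYP-D3(BJ)/def2-SVP in the gas phase is 37.9 kcal/mol above the complex of the two partners, with C4-H1 at 1.41 Å (bond order 0.41), C5-C9 at 2.55 Å (0.15), C1-H1 at 1.37 Å (0.51). A little further on stands the top of the profile, and the transition state lies at 33% of the stretch of the path in which the bonds change. Its height comes out as a 40.4 kcal/mol barrier in electronic energy above the complex of the two partners at B3LYP-D3(BJ)/def2-SVP in the gas phase. Single-point energies on the same geometries yield a 50.1 kcal/mol barrier in electronic energy above the complex of the two partners at ωB97M-V/def2-TZVP//B3LYP-D3(BJ)/def2-SVP in the gas phase. On the height, the blind forecast of 33.0 kcal/mol for the barrier in electronic energy above the complex of the two partners at B3LYP-D3(BJ)/def2-SVP in the gas phase lies 7.4 kcal/mol under the calculated value. As to the location of the saddle point, the blind forecast that the transition state would be central holds: judged by how far the bond changes have come, the transition state is central.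

What remains to be followed is the carbon-carbon contact near the product end: at 98% of the stretch of the path in which the bonds change the electronic energy at B3LYP-D3(BJ)/def2-SVP in the gas phase is 16.8 kcal/mol above the complex of the two partners, with C4-H1 at 1.10 Å (bond order 0.94), C5-C9 at 1.82 Å (0.79), C1-H1 at 2.17 Å (0.02). For the sequence of hydrogen arrival and skeleton closure, along the path C4-H1 changes before C5-C9. The blind forecast that the path would run in two stages does not hold: along the path the bonds change in one stage. Concerning the two bonds to H1, the forecast that C1-H1 would change before C4-H1 along the path stays open: the calculation does not settle it.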